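Student: When someone quotes the barrier of this cycloaddition, which number do they mean?

Start with the molecules as drawn. The first partner is `C/[N+:8]([O-:5])=[CH:2]/C#N`. Its carbon C2 carries a cyano group and a hydrogen, N8 carries a methyl group and the formal positive charge, and O5 carries the formal negative charge. The second partner is `C[C:4]#[C:9]Br`, a triple bond with a methyl group on C4 and a bromine atom on C9. In the product `C[N:8]1[O:5][C:9](Br)=[C:4](C)[C@@H:2]1C#N` two new bonds appear: C2-C4 forms and O5-C9 forms. The reacting atoms form a ring of five atoms at the saddle point.

A forecaster who saw only these structures reasoned that the cyano group should make the first partner a better acceptor. It thought that the methyl group and the bromine atom would make the triple bond a donor. The forecaster argued that both partners would have to bend, and it expected this to add to the cost of the climb. For the reaction energy, the forecaster reasoned that trading two pi bonds for two sigma bonds should release energy. It thought that the weak bond between nitrogen and oxygen in the ring would temper that release.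

Before any energy, one convention: what follows is electronic energy at ωB97M-V/def2-TZVP on geometries from B3LYP-D3(BJ)/def2-SVP in the gas phase wherever nothing else is named, with each barrier counted from the separated molecules. With that zero the calculation finds a barrier of 16.1 kcal/mol in electronic energy above the separated molecules at ωB97M-V/def2-TZVP//B3LYP-D3(BJ)/def2-SVP in the gas phase. On the height of the climb, the blind forecast of 16.0 kcal/mol for the barrier in electronic energy above the separated molecules at ωB97M-V/def2-TZVP//B3LYP-D3(BJ)/def2-SVP in the gas phase lies 0.1 kcal/mol under the calculated value and counts as a hit. The blind forecast of -38.0 kcal/mol for the reaction energy in electronic energy between the separate, relaxed molecules of the two sides at ωB97M-V/def2-TZVP//B3LYP-D3(BJ)/def2-SVP in the gas phase lies 13.5 kcal/mol over the calculated value.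

Now the starting point of the count. The two partners can form a complex on their way to the saddle point, and from there the same saddle point shows a barrier of 22.8 kcal/mol in electronic energy above the complex of the two partners at ωB97M-V/def2-TZVP//B3LYP-D3(BJ)/def2-SVP in the gas phase. At the level of the geometries themselves, counted from the complex of the two partners the barrier in electronic energy at B3LYP-D3(BJ)/def2-SVP in the gas phase is 8.7 kcal/mol higher than counted from the separated molecules. Keep basis-set superposition in mind: with a double-zeta basis, partners that sit close use each other's basis functions, so the complex and the saddle point both come out a few kcal/mol too low relative to the separated molecules.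

Finally the level of theory, with the geometries kept as they are: on the geometries optimised at B3LYP-D3(BJ)/def2-SVP, the saddle point's and those of the minima on both sides, the barrier in electronic energy above the separated molecules in the gas phase comes to 12.2 kcal/mol at B3LYP-D3(BJ)/def2-SVP, 15.8 kcal/mol at B3LYP-D3(BJ)/def2-TZVP, 17.8 kcal/mol at M06-2X/def2-TZVP, 14.5 kcal/mol at PBE0-D3(BJ)/def2-TZVP and 16.1 kcal/mol at ωB97M-V/def2-TZVP. Against the geometry's own level, in electronic energy in the gas phase, the change from B3LYP-D3(BJ)/def2-SVP to B3LYP-D3(BJ)/def2-TZVP//B3LYP-D3(BJ)/def2-SVP raises the barrier, counted from the separated molecules, by 3.5 kcal/mol. For the next functional, in electronic energy in the gas phase, the change from B3LYP-D3(BJ)/def2-SVP to M06-2X/def2-TZVP//B3LYP-D3(BJ)/def2-SVP raises the barrier, counted from the separated molecules, by 5.6 kcal/mol. And for the remaining one, in electronic energy in the gas phase, the change from B3LYP-D3(BJ)/def2-SVP to PBE0-D3(BJ)/def2-TZVP//B3LYP-D3(BJ)/def2-SVP raises the barrier, counted from the separated molecules, by 2.3 kcal/mol.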